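What changes in this molecule when its silyl group moves, and which atoms take part?

Let us begin with the drawing and the groups on the reacting atoms: `Fc1ccccc1/[CH:3]=[CH:7]/[CH2:9][SiH3:2]>>Fc1ccccc1[C@@H:3]([CH:7]=[CH2:9])[SiH3:2]`. The step drawn here, read from left to right, is a 1,3-silyl shift of an allylsilane.

On the left, the reactant has a chain of three carbons, C3, C7 and C9, with a double bond between C3 and C7. C3 carries one hydrogen and a benzene ring, and that ring has a fluorine on the carbon next to the point of attachment. C7 carries one hydrogen. C9 is a methylene carbon that holds the silicon, Si2, and Si2 has three hydrogens of its own.

On the right, the product is again a silane, now with a methylene end at C9. C3 has four different partners here: one hydrogen, the fluorinated ring, C7 and the silyl group, and the drawing gives one configuration at this centre.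

Now take the bonds one at a time. Si2-C3 is the new bond on the product side, and Si2-C9 is gone: the silicon passes from C9 to C3, the other end of the chain. C9-C7 rises to a double bond, and C7-C3 drops to a single bond.

The geometries come from B3LYP-D3(BJ)/def2-SVP and stay the same at both levels; by reaction energy is meant the difference between the reactant and the product, each at its lowest located minimum; electronic energies in the gas phase are used throughout. This step's reaction energy reads 8.7 kcal/mol at B3LYP/def2-SVP and 5.9 kcal/mol at B3LYP-D3(BJ)/def2-SVP; that is a shift of -2.8 kcal/mol. Within the class, over 227 counted steps, the shift has its median at -2.0 kcal/mol; -2.8 kcal/mol to -0.7 kcal/mol holds eight of ten; this step, one of those counted, lies at the lower end of that span. On a further step of the class, take 2.0 kcal/mol off the value at B3LYP/def2-SVP, and the result estimates its reaction energy at B3LYP-D3(BJ)/def2-SVP, give or take 1.3 kcal/mol (how far the span above reaches from its median); such a margin covers the move from one level to the other and says nothing of the error left at the second. Worked on this step, 8.7 kcal/mol less 2.0 kcal/mol makes 6.7 kcal/mol, where B3LYP-D3(BJ)/def2-SVP gives 5.9 kcal/mol; 0.8 kcal/mol apart, inside the margin.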